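The bonds to be made and broken can be read off the labels in this reaction: `CO[C:5](C(=[OH+])/[CH:7]=[CH:2]/C(C)(C)C)=[CH2:9]>>CO[C+:5]1C(O)=[CH:7][C@@H:2](C(C)(C)C)[CH2:9]1`. As drawn, from left to right, this step is a Nazarov cyclisation.

One new bond is needed: C9-C2 forms, joining the two ends of a five-carbon chain. Nothing breaks outright. C9-C5 drops to a single bond. C7-C2 drops to a single bond. The reactant is a ketone protonated on oxygen, and the positive charge is drawn on that oxygen. The carbonyl carbon carries no label; it stands in the middle of the chain, with a carbon-carbon double bond on each side of it. On one side lies C5, which bears a methoxy group and is double-bonded to C9, a methylene end with two hydrogens and no other substituent. On the other side lies C7, which bears one hydrogen and is double-bonded to C2. C2 bears one hydrogen and a tert-butyl group, and this double bond is drawn trans. No atom enters or leaves, and reactant and product each carry one positive charge.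

In the product, C9-C2 closes a five-membered ring of carbon atoms. C2 is a stereocentre, bearing its hydrogen and its tert-butyl group between C7 and C9. The oxygen is a neutral hydroxyl group, a new double bond joins its carbon to C7, and the positive charge is drawn on C5, which keeps its methoxy group.

Counted from the reactant at its lowest located minimum: electronic energies, gas phase, geometries from B3LYP-D3(BJ)/def2-SVP throughout. Between M06-2X/def2-TZVP and ωB97M-V/def2-TZVP this step's barrier moves by -0.9 kcal/mol: from 22.6 kcal/mol to 21.7 kcal/mol. That move has a median of -0.7 kcal/mol in its class (133 steps computed alike) and runs from -1.4 kcal/mol to -0.2 kcal/mol in eight of ten: this step lies inside that span. In eight of ten or more of these steps the class's median, added to the barrier at M06-2X/def2-TZVP, gave the barrier at ωB97M-V/def2-TZVP to within 0.7 kcal/mol: on a next step of the class computed alike allow for that much. For this step too the sum came within the allowance: 21.9 kcal/mol, 0.2 kcal/mol from its barrier at ωB97M-V/def2-TZVP; without the median added the miss is 0.9 kcal/mol; this step is one of the 133 steps counted.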